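`C[CH:7]=[CH2:9].C=C[CH2:2][NH2:4]`

What has to be made and broken when propene takes two hydrogens from allylamine, and how high is the barrier?

Let us start with the bonds to make, C7-H2 and C9-H4, and the bonds to break, H2-C2 and H4-N4, all of which you can find in the drawn reaction: `C[CH:7]=[CH2:9].C=C[CH2:2][NH2:4]>>[H]/[N:4]=[CH:2]/C=C.C[CH2:7][CH3:9]`.

In this step two carbon-hydrogen bonds form, a carbon-hydrogen bond breaks, a hydrogen-nitrogen bond breaks, a carbon-nitrogen single bond becomes a double bond and a carbon-carbon double bond becomes a single bond; the steps of its class, steps that start from two molecules, taken from a public data set and computed anew, all share this pattern of bonds between the same elements.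

The class takes in which changing bonds share an atom and leaves out all else in a structure; in size the members go up to 10 non-hydrogen atoms.

Now look at each partner. Propene, `C[CH:7]=[CH2:9]`, holds the double bond C7-C9: C7 bears a methyl group and one hydrogen, and C9 is a methylene end. Allylamine, `C=C[CH2:2][NH2:4]`, is a primary amine: C2 bears a vinyl group, H2 and one further hydrogen, and a single bond joins it to N4, which bears H4 and one further hydrogen. All the species are neutral as drawn, and none of them holds a ring.

The two atoms that give up a hydrogen, C2 and N4, are neighbours in allylamine, and the two atoms that take one, C7 and C9, are neighbours in propene. H2-C2 breaks and C7-H2 forms. H4-N4 breaks and C9-H4 forms. C2-N4 rises to a double bond, and C7-C9 drops to a single bond. At the saddle point, C2, N4, H4, C9, C7 and H2 form a ring of six atoms.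

New in the products are the imine double bond of `[H]/[N:4]=[CH:2]/C=C`, where C2 now bears one hydrogen and N4 one hydrogen, and the new bonds to the former H2 on C7 and to the former H4 on C9 in propane, `CCC`.

Both barriers count from the separated molecules, at B3LYP-D3(BJ)/def2-SVP, with geometries and harmonic frequencies of that level, as ideal gases at 298.15 K and 1 atm each; in this class two molecules meet at the saddle point. A free energy of activation holds more than the electronic barrier: the changes in zero-point energy and thermal enthalpy, and the entropy change times minus the temperature. This step's barrier is 32.0 kcal/mol in electronic energy and 40.7 kcal/mol in free energy: a correction of +8.7 kcal/mol. At the saddle point the two partners travel and tumble as one body; the free motion that is lost shows in the entropy term, +12.4 kcal/mol by itself. Four in five of 51 counted steps of the class show a correction from +7.5 kcal/mol to +9.2 kcal/mol, median +8.4 kcal/mol; this step's correction lies inside that range. The rule to carry over: electronic barrier plus 8.4 kcal/mol gives the barrier in free energy, within 0.9 kcal/mol for at least four in five counted steps. Checked on this step itself: 40.4 kcal/mol from the rule, 40.7 kcal/mol from the calculation, a distance of 0.3 kcal/mol, inside the margin. On the same geometries the more reliable ωB97M-V/def2-TZVP gives this step an electronic barrier of 42.9 kcal/mol.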